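How high is the barrier of the step drawn below, and where does that step finish in energy?

The reaction as drawn is `O(c1ccc(cc1CCC)C1O[CH2:1][C@@H](C(=O)NO)N=1)C.O=C1c2ccccc2C([N:2]1[O:8])=O>>c1c(C2=N[C@H](C(NO)=O)[CH:1]O2)ccc(c1CCC)OC.[OH:8][N:2]1C(=O)c2c(cccc2)C1=O`. This is a hydrogen atom transfer to the phthalimide N-oxyl radical.

Which bonds have to change? H1-O8 forms and C1-H1 breaks. In the products C1 bears one hydrogen and an unpaired electron, and O8 bears the former H1.

Which groups stand next to the reacting atoms? The substrate carries a five-membered ring with one nitrogen and one oxygen in it, and an aryl group with propyl and methoxy substituents stands on the ring carbon between those two. C1 is a ring carbon with two hydrogens, and H1 is one of them. C1 is bonded to the ring oxygen and to the ring carbon that bears the side chain, a carbonyl group joined to a nitrogen with a hydroxyl group on it. The phthalimide oxyl has a five-membered ring fused to a benzene ring. In that ring N2 stands between the two carbonyl carbons, and O8 is bonded to N2 alone.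

How long are the forming and the breaking bond at the transition state? The computation gives H1-O8 of length 1.20 Å and C1-H1 at 1.33 Å at the transition state. Beside these stand C1-H1 measuring 1.09 Å at the reactant end and H1-O8 measuring 0.98 Å at the product end.

What of N2-O8, a bond drawn alike on both sides? The optimised structures have an N2-O8 separation of 1.25 Å in the path's first minimum, N2-O8 measuring 1.33 Å at the saddle point and N2-O8 measuring 1.36 Å at the path's end.

Now the energy: barriers count from the two partners' complex, as gas-phase electronic energy. A neural network potential named OrbMol v2 gave both energies and geometries. The potential aims to copy ωB97M-V/def2-TZVPD. Electronic energies were corrected by a small network taught on like steps at the potential's target DFT level.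

How high is the climb? This step has an activation barrier of 24.4 kcal/mol. A single conformer and arrangement of the partners was followed, and a lower one may exist.

And where does the step finish? The computation shows a 14.7 kcal/mol reaction energy from start to end of the path, with the products together as one complex. Zero-point energy is left out of the electronic energies, and a hydrogen moves in this step.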